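`C[c:9]1[n:6][n:8][cH:10][n:4][n:5]1.C[CH:2]=[CH2:1]`

Let us begin with what sits on the reacting atoms. The six-membered ring carries a methyl group on C9 and a hydrogen on C10. These two carbons are linked through N5 and N4 on one side and through N6 and N8 on the other. The alkene partner has a methyl group on C2, and C1 is a methylene end. Here is the step on the board: `C[c:9]1[n:6][n:8][cH:10][n:4][n:5]1.C[CH:2]=[CH2:1]>>C[C@:9]12[N:6]=[N:8][C@H:10]([N:4]=[N:5]1)[C@@H:2](C)[CH2:1]2`. As drawn, from left to right, this step is a Diels-Alder reaction of an azine with an alkene.

We read the changes off the drawing. C9-C1 forms and C10-C2 forms, and nothing in the drawing breaks. C1-C2 drops to a single bond. N5-N4 rises to a double bond, and N6-N8 rises to a double bond. In the ring, C9-N5, C9-N6, N4-C10 and N8-C10 each drop to a single bond.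

What would one expect from these structures alone? The forecaster reasoned that both new bonds would form in a single elementary step, through one transition state and with no intermediate. It reasoned that the terminal C1 would engage the ring most readily. The methyl group on C2 was thought to hold that carbon back. The forecaster expected C9-C1 to change before C10-C2. The forecaster judged that the methyl group on C9 should raise the barrier a little, and it reasoned that the complex as reference should do the same. It pictured the transition state as central, and it reasoned that the two new carbon-carbon bonds would pay for what the ring gives up.

Now we follow the path in the calculation. Before any energy goes on the board, energies are given in electronic energy at B3LYP-D3(BJ)/def2-SVP in the gas phase, unless something else is named, and a barrier is counted from the complex of the two partners. Bond orders are Wiberg bond orders in the IAO basis and charges are IAO charges.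

Let us look at C9-C1 and C10-C2: at 51% of the stretch of the path in which the bonds change the electronic energy at B3LYP-D3(BJ)/def2-SVP in the gas phase is 15.3 kcal/mol above the complex of the two partners, with C9-C1 at 2.14 Å (bond order 0.36), C10-C2 at 2.18 Å (0.33).

Where does the transition state lie? The transition state lies at 52% of the stretch of the path in which the bonds change.

How high is the climb? One figure is a barrier of 17.5 kcal/mol in electronic energy above the complex of the two partners at ωB97M-V/def2-TZVP//B3LYP-D3(BJ)/def2-SVP in the gas phase. The path's own figure is a barrier of 15.2 kcal/mol in electronic energy above the complex of the two partners at B3LYP-D3(BJ)/def2-SVP in the gas phase. The blind forecast of 24.0 kcal/mol for the barrier in electronic energy above the complex of the two partners at B3LYP-D3(BJ)/def2-SVP in the gas phase came out 8.8 kcal/mol too high.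

Do the two forming bonds change together or one after the other? The blind forecast that C9-C1 would change before C10-C2 along the path does not hold: along the path C9-C1 and C10-C2 change together. C9-C1 is half changed at 59% of the stretch of the path in which the bonds change, and C10-C2 is half changed at 61% of that stretch.

On the position of the transition state, the blind forecast that the transition state would be central does not hold: the two forming bonds have made 39% of their change in bond order at the transition state, on average: by that measure (under 40% early, over 60% late) it is early; where it lies on the way, in per cent of the stretch, is another measure. The blind forecast that the path would run in one stage holds: the path runs in one stage.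

We read C9-C1 and C10-C2 again: at 98% of the stretch of the path in which the bonds change the electronic energy at B3LYP-D3(BJ)/def2-SVP in the gas phase is 11.9 kcal/mol below the complex of the two partners, with C9-C1 at 1.66 Å (bond order 0.88), C10-C2 at 1.69 Å (0.87).

The point at 98% of that stretch is not the path's end: its energy stands 5.2 kcal/mol above the minimum at the product end of the path. The calculation gives a -17.1 kcal/mol reaction energy in electronic energy between the minima at the two ends of the path at B3LYP-D3(BJ)/def2-SVP in the gas phase.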